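`C[C:1](=O)[O:5]/[C:8](C)=[N:9]/c1ccco1`

Methyl groups sit on both C1 and C8 of the isoimide `C[C:1](=O)[O:5]/[C:8](C)=[N:9]/c1ccco1`. C1 also carries a carbonyl oxygen and is bonded to O5, which bridges to C8. C8 has a double bond to N9, and N9 bears a furan ring, attached through the ring carbon next to the ring oxygen. The product is the imide `C[C:1](=O)[N:9](c1ccco1)[C:8](C)=[O:5]`, an isomer of the reactant, in which N9 carries the furan ring and two acetyl groups. As drawn, from left to right, this step is a Mumm rearrangement. The atoms C1, O5, C8 and N9 form a chain in the reactant, and the new bond joins the two ends of that chain: N9-C1 forms. O5-C1 breaks, and C1 with its methyl group and carbonyl oxygen passes from O5 to N9. C8-O5 rises to a double bond, and in the product O5 is the carbonyl oxygen of the acetyl group built on C8. C8-N9 drops to a single bond. N9 has two neighbours in the reactant, C8 and the ring carbon; on the product side it has three, with C1 as the new one, and it stands between two carbonyl carbons. O5 has two neighbours in the reactant and one, C8, in the product. Reaction energies are differences between the reactant and the product, each at its lowest located minimum; the energies are electronic, in the gas phase; both levels are run on one set of geometries, from B3LYP-D3(BJ)/def2-SVP. The reaction energy of this step is -11.9 kcal/mol at B3LYP-D3(BJ)/def2-SVP, -12.8 kcal/mol at ωB97M-V/def2-TZVP: the reaction energy shifts by -0.9 kcal/mol. Over 147 counted steps of this class, the median shift is +2.3 kcal/mol, with eight of ten between +1.5 kcal/mol and +3.1 kcal/mol; among those counted, this step lies under that span. For a further step of this class, add 2.3 kcal/mol to its reaction energy at B3LYP-D3(BJ)/def2-SVP to estimate the one at ωB97M-V/def2-TZVP, with a margin of 0.8 kcal/mol (how far that span reaches from its median); what the margin covers is the shift's spread among the counted steps, not the error of either level. This step by the rule: -11.9 kcal/mol plus 2.3 kcal/mol comes to -9.6 kcal/mol; at ωB97M-V/def2-TZVP the calculation gives -12.8 kcal/mol, a gap of 3.2 kcal/mol, outside the margin.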